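Question: what does "the barrier" of the step below mean, given one saddle point and several correct numbers?

The reaction as drawn is `C[S@:7](=O)c1ccoc1.C1CC1[C:4](=[O:6])[O:5][OH:3]>>C[S:7](=O)(c1ccoc1)=[O:3].C1CC1[C:4]([OH:6])=[O:5]`. S7 carries a methyl group, a double-bonded oxygen and a furan ring. On the other molecule, O3 is bonded to O5 and to H3, and O5 links O3 to C4, which carries O6 as a double-bonded oxygen and a cyclopropyl group. Setting the two sides against each other, S7-O3 and H3-O6 form, while O3-H3 and O3-O5 break. C4-O6 drops to a single bond and O5-C4 rises to a double bond. So O3 ends on S7 as a double-bonded oxygen, and H3 ends on O6.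

The step drawn here, read from left to right, is an oxidation of a sulfoxide to a sulfone by a peracid. The barrier is computed for the neutral sulfoxide and the neutral peracid in the gas phase, so it gives no rate, and this step alone does not show how a sulfoxide compares with its sulfide.

How high does the saddle point stand above the separated molecules? How does that figure move from one kind of energy to the next? And how does it move from one level to the next on the same geometries?

One convention comes first: what follows is electronic energy at ωB97M-V/def2-TZVP on geometries from B3LYP-D3(BJ)/def2-SVP in the gas phase, with each barrier counted from the separated molecules, wherever nothing else is named. Here the calculation finds a barrier that comes to 17.1 kcal/mol in electronic energy above the separated molecules at ωB97M-V/def2-TZVP//B3LYP-D3(BJ)/def2-SVP in the gas phase.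

The walk through the kinds of energy opens with a barrier that comes to 17.1 kcal/mol in electronic energy with zero-point energy above the separated molecules at ωB97M-V/def2-TZVP//B3LYP-D3(BJ)/def2-SVP in the gas phase. Enthalpy comes next, with a barrier that comes to 17.1 kcal/mol in enthalpy above the separated molecules at ωB97M-V/def2-TZVP//B3LYP-D3(BJ)/def2-SVP in the gas phase. Then stands a barrier that comes to 28.5 kcal/mol in free energy (harmonic, 1 atm) above the separated molecules at ωB97M-V/def2-TZVP//B3LYP-D3(BJ)/def2-SVP in the gas phase. The treatment of low modes after Grimme places the entropy of each vibration between that of a harmonic oscillator and that of a free rotor, closer to the rotor the softer the vibration, while zero-point energy and enthalpy stay harmonic. That treatment brings a barrier that comes to 30.1 kcal/mol in free energy (low modes after Grimme, 1 atm) above the separated molecules at ωB97M-V/def2-TZVP//B3LYP-D3(BJ)/def2-SVP in the gas phase.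

The standard state is the remaining setting. Harmonic modes give a barrier that comes to 26.7 kcal/mol in free energy (harmonic, 1 M) above the separated molecules at ωB97M-V/def2-TZVP//B3LYP-D3(BJ)/def2-SVP in the gas phase. The low modes after Grimme give a barrier that comes to 28.3 kcal/mol in free energy (low modes after Grimme, 1 M) above the separated molecules at ωB97M-V/def2-TZVP//B3LYP-D3(BJ)/def2-SVP in the gas phase.

Now the level of theory, with the structures left as they are. Level after level on the same structures (the saddle point and the minima on both sides, from B3LYP-D3(BJ)/def2-SVP), the barrier in electronic energy above the separated molecules in the gas phase reads 4.4 kcal/mol at B3LYP-D3(BJ)/def2-SVP, 8.2 kcal/mol at B3LYP/6-31G(d), 9.4 kcal/mol at PBE0-D3(BJ)/def2-TZVP, 15.3 kcal/mol at ωB97X-D/def2-SVP and 17.1 kcal/mol at ωB97M-V/def2-TZVP. Each level can also be set against the one that made the geometries. Set against B3LYP-D3(BJ)/def2-SVP, B3LYP/6-31G(d)//B3LYP-D3(BJ)/def2-SVP raises the barrier, counted from the separated molecules, by 3.8 kcal/mol; both barriers are in electronic energy in the gas phase. In the same way, set against B3LYP-D3(BJ)/def2-SVP, PBE0-D3(BJ)/def2-TZVP//B3LYP-D3(BJ)/def2-SVP raises the barrier, counted from the separated molecules, by 5.0 kcal/mol; both barriers are in electronic energy in the gas phase. Likewise, set against B3LYP-D3(BJ)/def2-SVP, ωB97X-D/def2-SVP//B3LYP-D3(BJ)/def2-SVP raises the barrier, counted from the separated molecules, by 10.9 kcal/mol; both barriers are in electronic energy in the gas phase.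

Where does the step lead? The step has a reaction energy of -77.7 kcal/mol in electronic energy between the minima at the two ends of the path at ωB97M-V/def2-TZVP//B3LYP-D3(BJ)/def2-SVP in the gas phase. It also shows a reaction energy of -63.4 kcal/mol in electronic energy between the minima at the two ends of the path at B3LYP-D3(BJ)/def2-SVP in the gas phase.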